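The groups on and next to the reacting atoms can be read straight off the reaction as drawn: `COC(=O)C[C:10](=[O:3])[CH:7]=[C:5]=[O:8].C[C:6](C(F)(F)F)=[O:2]>>COC(=O)C[C:10]1=[CH:7][C:5](=[O:8])[O:2][C@@:6](C)(C(F)(F)F)[O:3]1`. In the ketene molecule, C10 is a ketone carbon. It holds O3 by a double bond, is joined to C7, and carries a methylene group that leads on to a methyl ester. C7 carries one hydrogen and stands between C10 and C5. C5 is the ketene carbon, double-bonded to C7 and to O8, and it carries no further group. The other molecule is a ketone. Its carbonyl carbon C6 is double-bonded to O2 and carries a methyl group and a trifluoromethyl group, so both substituents stand directly on a reacting atom.

The step drawn here, read from left to right, is a [4+2] cycloaddition of an alpha-oxoketene with a carbonyl compound to a 1,3-dioxin-4-one.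

Two bonds form, and each joins the two molecules: O3-C6 and C5-O2. In the first of these, the ketone oxygen of the ketene molecule becomes attached to the carbonyl carbon of the other ketone. In the second, that ketone's own oxygen becomes attached to the ketene carbon. No bond breaks as drawn, and every other change is a change of order. C6-O2 drops to a single bond. O3-C10 drops to a single bond. C7-C5 drops to a single bond. C10-C7 rises to a double bond.

Going round the product from O3, the atoms are C6, O2, C5, C7 and C10, and C10 is joined back to O3, so the ring has six members. O8 stays on C5 as a carbonyl oxygen, and C5 now also holds O2, which makes it the carbonyl carbon of a ring ester. C7 keeps its hydrogen. C10 keeps the methylene group, which now hangs from the ring. C6 carries four different groups in the product: O2, O3, the methyl group and the trifluoromethyl group. It is drawn with a single configuration. The methyl ester, the methylene group and the trifluoromethyl group are the same on both sides of the arrow.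

At B3LYP-D3(BJ)/def2-SVP in the gas phase: electronic energies, counted from the complex of the two partners; a bond's progress is the share made of its change in Wiberg bond order between the path's two ends.

8.2 kcal/mol up to the saddle point, -18.8 kcal/mol from end to end of the path.

The saddle point has O3-C6 at 2.02 Å (bond order 0.26) and C5-O2 at 2.01 Å (bond order 0.25).

27%: so far, on the mean, the two forming bonds have come at the saddle point; over 91 steps of the class, computed alike, the median is 24%, and the middle eight tenths run from 21% to 31%: this step lies inside that span.

Cut in two at their median reaction energy, -23.1 kcal/mol, these steps part so: the more downhill half has its saddle points at a median of 23%, the other half at 27%: in this class the bonds have come less far at the saddle points of the more downhill steps; this step is of the less downhill half.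

Its class beside two others computed alike, in the order of their median reaction energies; each gives that median and the median of how far the bonds have come at the saddle points: 208 steps of the kind a retro-Diels-Alder loss of dinitrogen from the bicyclic adduct of an azine and an alkene: -35.3 kcal/mol, 39%; this step's own class, 91 steps: -23.1 kcal/mol, 24%; 44 steps of the kind a loss of carbon dioxide from a 1,3,4-oxadiazol-2(3H)-one to a nitrile imine: +37.1 kcal/mol, 70%.

Eight of ten or more of the steps of this step's class keep within 7 points of its median; allow for as much on a next step of the class; less far the more downhill that next step is.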